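Student: I have one saddle point for this allyl ether rearrangement; how high is its barrier, and how does the figure depend on the level that I quote?

Tutor: Start with the drawing of the reactant, `O=[N+]([O-])[c:12]1[cH:13][cH:1][cH:5][c:8]([O:9][CH2:10][CH:2]=[CH2:11])[cH:6]1`. A benzene ring carries a nitro group on C12 and an allyloxy group on C8, and between these two carbons lies C6, which bears one hydrogen. The oxygen O9 is joined to the methylene carbon C10, then comes C2, then the terminal methylene end C11.

Now the product, `O=[N+]([O-])[C:12]1=[CH:13][CH:1]=[CH:5][C:8](=[O:9])[C@@H:6]1[CH2:11][CH:2]=[CH2:10]`. The bond C6-C11 forms, and the bond O9-C10 breaks. In the drawing C8-O9 rises to a double bond and gives a ketone, C10-C2 rises to a double bond, and C2-C11 drops to a single bond. The allyl chain has turned end for end. C6 now holds four single bonds and is a stereocentre, with the nitro-bearing C12 on one side and the carbonyl carbon C8 on the other. Count the atoms that take part: C6, C8, O9, C10, C2, C11. At the saddle point these reacting atoms form a ring of six atoms, and its shape is a chair.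

The saddle point and the minima on both sides of it were optimised at one level, and every other level is a single point on those geometries. What does the barrier come to at each level? What does the reaction energy come to? How does each figure stand against the geometry's own level? One convention comes ahead of any energy: the level is B3LYP-D3(BJ)/def2-SVP in the gas phase and the energies are given in electronic energy, unless something else is named; a barrier is counted from the reactant at its lowest located minimum.

For the barriers the calculation gives this result: with the saddle point and the minima on both sides kept as optimised at B3LYP-D3(BJ)/def2-SVP, the barrier in electronic energy above the reactant at its lowest located minimum in the gas phase comes to 31.7 kcal/mol at B3LYP-D3(BJ)/def2-TZVP, 41.1 kcal/mol at ωB97X-D/def2-SVP and 33.3 kcal/mol at B3LYP-D3(BJ)/def2-SVP.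

The reaction energies belong to a separate question, that of where the ketone stands against the ether. At the geometry's own level the calculation gives a reaction energy of 11.7 kcal/mol in electronic energy between the separate, relaxed molecules of the two sides at B3LYP-D3(BJ)/def2-SVP in the gas phase. With the other basis set it gives a reaction energy of 11.1 kcal/mol in electronic energy between the separate, relaxed molecules of the two sides at B3LYP-D3(BJ)/def2-TZVP//B3LYP-D3(BJ)/def2-SVP in the gas phase. With the other functional it gives a reaction energy of 10.5 kcal/mol in electronic energy between the separate, relaxed molecules of the two sides at ωB97X-D/def2-SVP//B3LYP-D3(BJ)/def2-SVP in the gas phase.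

Now the shifts of the barrier, in the same order of levels. For the basis set, the calculation finds that going from B3LYP-D3(BJ)/def2-SVP to B3LYP-D3(BJ)/def2-TZVP//B3LYP-D3(BJ)/def2-SVP, in electronic energy in the gas phase, lowers the barrier, counted from the reactant at its lowest located minimum, by 1.6 kcal/mol. For the functional, it finds that going from B3LYP-D3(BJ)/def2-SVP to ωB97X-D/def2-SVP//B3LYP-D3(BJ)/def2-SVP, in electronic energy in the gas phase, raises the barrier, counted from the reactant at its lowest located minimum, by 7.8 kcal/mol.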